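`CC[C:1](C)=[N+:8]=[N-:5].c1cc([C:9]#[CH:7])ccn1>>CC[C@@:1]1(C)[N:8]=[N:5][CH:7]=[C:9]1c1ccncc1`

`CC[C:1](C)=[N+:8]=[N-:5].COC(=O)C[C:9]#[CH:7]>>CC[C@@:1]1(C)[N:8]=[N:5][CH:7]=[C:9]1CC(=O)OC`

The pair shown is made of two reactions of a single class: each time, from left to right as drawn, a 1,3-dipolar cycloaddition of a diazo compound to an alkyne.

The single change between the two reactions is the group on C9: a 4-pyridyl ring in the 4-pyridyl member, a (methoxycarbonyl)methyl group in the (methoxycarbonyl)methyl member. On the left-hand side of each reaction stand two separate molecules. One is the diazo compound, identical in both members, with ethyl and methyl on C1, a formal positive charge on N8 and a formal negative charge on the terminal N5. The other is the alkyne, with a triple bond between C9 and C7, a hydrogen on C7 and the varied group on C9. On the right-hand side of each reaction stands one molecule, with a five-membered ring of C1, N8, N5, C7 and C9. Two bonds are new there: C1-C9 forms, and N5-C7 forms. C1-N8 drops to a single bond, C9-C7 drops to a double bond, and the formal charges on N8 and N5 are gone. The varied group sits directly on C9, an atom whose bonds change: on an alkyne carbon at the left, on a ring carbon bonded to C1 and C7 at the right. In the 4-pyridyl member a ring carbon is the atom attached to C9, with the ring nitrogen opposite it. In the (methoxycarbonyl)methyl member a methylene is attached to C9, and the ester group stands on that methylene.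

For both members the reaction energy is taken between the separate, relaxed molecules of the two sides, right-hand side less left-hand side; only the kind of energy changes; level and medium stay B3LYP-D3(BJ)/def2-SVP and the gas phase; the structures of reactants and products were optimised once, at B3LYP-D3(BJ)/def2-SVP, and their harmonic frequencies come from that level too; lower means more negative or less positive, and a lower member is named only where the two differ by more than 1.0 kcal/mol; the zero-point-corrected energy of a molecule is its electronic energy together with what its harmonic vibrations hold at absolute zero.

For the reaction energy in electronic energy the calculation returns -57.2 kcal/mol for the 4-pyridyl member and -59.6 kcal/mol for the (methoxycarbonyl)methyl member; the difference comes to 2.4 kcal/mol, and the lower value belongs to the (methoxycarbonyl)methyl member.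

In the zero-point-corrected energy the 4-pyridyl member shows a reaction energy of -52.3 kcal/mol, the (methoxycarbonyl)methyl member one of -54.1 kcal/mol: a difference of 1.8 kcal/mol, and the (methoxycarbonyl)methyl member lies lower.

On paper, the (methoxycarbonyl)methyl member's reaction forwards and the 4-pyridyl member's backwards add up to an exchange, whose energy is the (methoxycarbonyl)methyl member's reaction energy less the 4-pyridyl member's.

As the kind of energy changes, the 4-pyridyl member's reaction energy shifts by +4.9 kcal/mol, the (methoxycarbonyl)methyl member's by +5.5 kcal/mol; the difference reads -2.4 kcal/mol in electronic energy and -1.8 kcal/mol in the zero-point-corrected energy and so changes by 0.6 kcal/mol.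

For this class the count runs over 566 pairs, which draw on 491 reactions: a pair's difference changes by a median of 0.2 kcal/mol, against 4.8 kcal/mol for a reaction energy alone, both as sizes; in eight pairs out of ten the change is 0.5 kcal/mol or less; 448 pairs can be ranked in electronic energy, and in the zero-point-corrected energy the ranking is unchanged in 440, reversed in none and lost, as too close, in 8; the pairs counted for the class include this pair.

For a pair of the class that was not counted, estimate the difference in the zero-point-corrected energy by the one in electronic energy; eight times out of ten the two lie within 0.5 kcal/mol; the lower member stays the lower in 440 of 448 pairs that can be ranked; a difference changes by 0.2 kcal/mol in the median, a reaction energy on its own shifts by 4.8 kcal/mol: at least twice as much; what is measured is the change of the kind of energy, not the error of the harmonic treatment.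

In this pair the difference changes by 0.6 kcal/mol, outside the rule's 0.5 kcal/mol; and the (methoxycarbonyl)methyl member keeps the lower reaction energy from electronic energy to the zero-point-corrected energy.

How often such an estimate holds was counted on some computed cases of the class; for further cases it may hold less often.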